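Two molecules stand on the left of the drawing and one stands on the right: `O=S(=O)(c1ccccc1)[N:7]=[N+:4]=[N-:8].C/[CH:6]=[CH:9]\[N+](=O)[O-]>>C[C@H:6]1[N:8]=[N:4][N:7](S(=O)(=O)c2ccccc2)[C@H:9]1[N+](=O)[O-]`.

As drawn, from left to right, this step is a 1,3-dipolar cycloaddition of an azide to an alkene.

What sits on the atoms that react? The azide `[N-:8]=[N+:4]=[N:7]S(=O)(=O)c1ccccc1` is benzenesulfonyl azide, with a chain of three nitrogens. The inner end of that chain, N7, carries the benzenesulfonyl group. The middle atom, N4, has a formal plus charge, and the outer end, N8, has a formal minus charge.

And on the other partner? The alkene `C/[CH:6]=[CH:9]\[N+](=O)[O-]` is a nitropropene. C9 carries the nitro group and C6 carries the methyl group, and these two groups are drawn cis across the double bond between the two carbons.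

What stands on the right? The product `C[C@H:6]1[N:8]=[N:4][N:7](S(=O)(=O)c2ccccc2)[C@H:9]1[N+](=O)[O-]` is one molecule, a triazoline: a five-membered ring made of three nitrogens and two carbons. C6 and C9 are drawn as stereocentres there.

Which bonds are new? Two bonds form. N7-C9 joins the nitrogen with the benzenesulfonyl group to the carbon with the nitro group. N8-C6 joins the outer nitrogen to the carbon with the methyl group.

What is gone? No bond breaks as drawn, and no atom leaves. N7-N4 drops to a single bond, and C9-C6 drops to a single bond. The formal charges on N4 and N8 are absent on the right.

In this class two molecules become one; energies, geometries and harmonic frequencies alike come from B3LYP-D3(BJ)/def2-SVP, gas phase; for both reaction energies the reactant side's energy is taken off the product side's: a difference between the separate, relaxed molecules of the two sides.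

This step's reaction energy is -29.4 kcal/mol in electronic energy and -25.6 kcal/mol with zero-point energy: a correction of +3.8 kcal/mol.

Zero-point energy is what vibrations hold even at absolute zero; one molecule made from two has more vibrations than the two had together.

Taking every class together, over 22,029 computed steps in which two molecules become one, none larger than 28 non-hydrogen atoms, the median correction is +4.5 kcal/mol, four in five from +3.4 kcal/mol to +5.6 kcal/mol; a step of an unknown class can go by this: add 4.5 kcal/mol to its electronic reaction energy, give or take 1.1 kcal/mol. That margin comes from the classes counted, most of them cycloadditions, and holds less often outside them.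

Among 636 counted steps of this class the median correction is +4.0 kcal/mol; +3.6 kcal/mol to +4.5 kcal/mol holds four in five; the step told here stands inside that range.

On a further step of the class the estimate of the reaction energy with zero-point energy is its electronic reaction energy plus 4.0 kcal/mol, give or take 0.5 kcal/mol (how far that range reaches from its median); what the margin covers is the correction's spread, not the error of a reaction energy.

On this step, by the count of molecules alone, -29.4 kcal/mol plus 4.5 kcal/mol gives -24.9 kcal/mol, 0.7 kcal/mol from the computed -25.6 kcal/mol: inside the count's margin of 1.1 kcal/mol.

With the class's median instead, -29.4 kcal/mol plus 4.0 kcal/mol makes -25.4 kcal/mol, 0.2 kcal/mol away from the computed -25.6 kcal/mol, inside the class's margin of 0.5 kcal/mol; here the class's rule comes nearer.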